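`CC(C)(C)[S:3][O:5][CH2:4][C:1]#[C:6]c1cccnc1`

A tert-butyl group sits on S3 and a pyridine ring on C6 in the reaction as drawn, `CC(C)(C)[S:3][O:5][CH2:4][C:1]#[C:6]c1cccnc1>>CC(C)(C)[S@:3](=[O:5])[C:6](c1cccnc1)=[C:1]=[CH2:4]`. The step drawn here, read from left to right, is a [2,3]-sigmatropic rearrangement of a propargylic sulfenate to an allenyl sulfoxide. The pyridine ring is joined to C6 through the ring carbon meta to its nitrogen. On the left stands the sulfenate `CC(C)(C)[S:3][O:5][CH2:4][C:1]#[C:6]c1cccnc1`, an open chain in which S3 carries the tert-butyl group and a single bond to O5. O5 is bonded to the methylene carbon C4, and C4 is bonded to C1, one end of the triple bond C6-C1. On the right stands the allenyl sulfoxide `[CH2:4]=[C:1]=[C:6](c1cccnc1)[S@@:3](=[O:5])C(C)(C)C`, in which S3 is bonded to the tert-butyl group, O5 and C6. New on the product side is the bond C6-S3, which joins sulfur to the carbon bearing the pyridine ring. Gone is C4-O5, and C4 has no oxygen neighbour on the product side: it is the methylene end of the allene, with its two hydrogens. O5-S3 rises to a double bond. C1-C4 rises to a double bond. C6-C1, triple in the sulfenate, is a double bond in the sulfoxide, and C1 is the central carbon of the allene, with no substituent of its own. C6 carries no hydrogen on either side. The product is drawn with a defined configuration at S3. At the transition state, the reacting atoms S3, O5, C4, C1 and C6 form a ring of five atoms. The two levels differ in how the energy is computed, not in the structures: the geometries are those of B3LYP-D3(BJ)/def2-SVP; each reaction energy is taken between the reactant and the product, each at its lowest located minimum; the comparison is of electronic energies in the gas phase. This step's reaction energy is 4.6 kcal/mol at B3LYP-D3(BJ)/def2-SVP and -6.1 kcal/mol at B3LYP-D3(BJ)/def2-TZVP: the reaction energy shifts by -10.7 kcal/mol; the reaction energy's sign turns between the two levels. For this class (138 counted steps), the median shift is -11.8 kcal/mol and eight of ten fall between -13.0 kcal/mol and -11.2 kcal/mol; this step is not among those counted; it lies over that span. With a further step of this class in hand, the reaction energy at B3LYP-D3(BJ)/def2-TZVP is estimated as the one at B3LYP-D3(BJ)/def2-SVP less 11.8 kcal/mol; 1.2 kcal/mol is the margin, that span's farthest reach from its median; that margin is on the change of level alone. This step by the rule: 4.6 kcal/mol less 11.8 kcal/mol comes to -7.2 kcal/mol, where B3LYP-D3(BJ)/def2-TZVP gives -6.1 kcal/mol; the two values lie 1.1 kcal/mol apart, inside the margin; if the 11.8 kcal/mol is left out, the gap comes to 10.7 kcal/mol; since the margin is the span's longer side, a step beyond the end nearer the median can still lie inside it.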